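`CC/[C:9]([CH2:4]C)=[O+:1]/[O-:8]`

On the board we have C9 carrying two ethyl groups, with O1 double-bonded to it and O8 on O1. O1 bears the formal positive charge and O8 the formal negative one. C4 is the methylene carbon of one ethyl group, so it holds a methyl group and H4, and it sits right next to C9. We write the step with its labels as `CC/[C:9]([CH2:4]C)=[O+:1]/[O-:8]>>CC/[C:9](=[CH:4]/C)[O:1][OH:8]`.

The step drawn here, read from left to right, is a 1,4-shift of a hydrogen from the syn alkyl group of a carbonyl oxide to its end oxygen.

H4 leaves C4 for O8. The H4-C4 bond breaks and the H4-O8 bond forms. C4-C9 rises to a double bond and C9-O1 drops to a single bond.

How high should this climb be? The forecaster reasoned that the methyl group on C4 would make the H4-C4 bond weaker from the start. It expected the same methyl group to stabilise the character developing on C4 as H4 moves. The forecaster thought that the other ethyl group would act as a mild donor toward O8. The forecaster argued that H4 would have to travel a bent course at some cost.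

And where should the step end? The forecaster pictured a fragile, weakly bonded reactant. It reasoned that the product would gain an ordinary peroxide link, the H4-O8 bond and a normal carbon-carbon double bond. It expected the substituted alkene to add a little stabilisation. The forecaster concluded that the step should run clearly downhill.

Now we need numbers, and energies are given in electronic energy at ωB97M-V/def2-TZVP//B3LYP-D3(BJ)/def2-SVP in the gas phase, unless something else is named, and a barrier is counted from the reactant at its lowest located minimum. The calculation gives a 19.2 kcal/mol barrier in electronic energy above the reactant at its lowest located minimum at ωB97M-V/def2-TZVP//B3LYP-D3(BJ)/def2-SVP in the gas phase. The blind forecast of 16.0 kcal/mol for the barrier in electronic energy above the reactant at its lowest located minimum at ωB97M-V/def2-TZVP//B3LYP-D3(BJ)/def2-SVP in the gas phase came out 3.2 kcal/mol too low.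

Let us walk through the other kinds of energy, one at a time. Taking in zero-point energy, we have a 16.8 kcal/mol barrier in electronic energy with zero-point energy above the reactant at its lowest located minimum at ωB97M-V/def2-TZVP//B3LYP-D3(BJ)/def2-SVP in the gas phase. For enthalpy we write a 16.5 kcal/mol barrier in enthalpy above the reactant at its lowest located minimum at ωB97M-V/def2-TZVP//B3LYP-D3(BJ)/def2-SVP in the gas phase. The harmonic treatment of free energy brings us to a 16.9 kcal/mol barrier in free energy (harmonic, 1 atm) above the reactant at its lowest located minimum at ωB97M-V/def2-TZVP//B3LYP-D3(BJ)/def2-SVP in the gas phase.

The treatment of low modes after Grimme gives each vibration an entropy between that of a harmonic oscillator and that of a free rotor, closer to the rotor the softer the vibration, while zero-point energy and enthalpy stay harmonic. With that treatment we find a 17.0 kcal/mol barrier in free energy (low modes after Grimme, 1 atm) above the reactant at its lowest located minimum at ωB97M-V/def2-TZVP//B3LYP-D3(BJ)/def2-SVP in the gas phase.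

The standard state is the last thing to vary here. In the harmonic case we then have a 16.9 kcal/mol barrier in free energy (harmonic, 1 M) above the reactant at its lowest located minimum at ωB97M-V/def2-TZVP//B3LYP-D3(BJ)/def2-SVP in the gas phase. With the Grimme treatment we have a 17.0 kcal/mol barrier in free energy (low modes after Grimme, 1 M) above the reactant at its lowest located minimum at ωB97M-V/def2-TZVP//B3LYP-D3(BJ)/def2-SVP in the gas phase.

The starting point of the count can move as well, and then we find an 18.8 kcal/mol barrier in electronic energy above the minimum at the reactant end of the path at ωB97M-V/def2-TZVP//B3LYP-D3(BJ)/def2-SVP in the gas phase.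

Now to where the step leads. We start with a -12.6 kcal/mol reaction energy in electronic energy between the minima at the two ends of the path at B3LYP-D3(BJ)/def2-SVP in the gas phase. The step has a -14.9 kcal/mol reaction energy in electronic energy between the minima at the two ends of the path at ωB97M-V/def2-TZVP//B3LYP-D3(BJ)/def2-SVP in the gas phase. We also note a -16.8 kcal/mol reaction energy in electronic energy between the separate, relaxed molecules of the two sides at ωB97M-V/def2-TZVP//B3LYP-D3(BJ)/def2-SVP in the gas phase. The blind forecast of -18.0 kcal/mol for the reaction energy in electronic energy between the separate, relaxed molecules of the two sides at ωB97M-V/def2-TZVP//B3LYP-D3(BJ)/def2-SVP in the gas phase came out 1.2 kcal/mol too low, which counts as a hit.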